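In `CC(C)C[C:2]#[N+:3][CH-:8]/[CH:5]=[N:6]/C>>CC(C)C[c:2]1[n:6](C)[cH:5][cH:8][n:3]1` one bond has to be made, C2-N6, and none has to be broken. The step drawn here, read from left to right, is a ring closure of a C-imidoyl nitrile ylide to an imidazole. The reactant `C/[N:6]=[CH:5]/[CH-:8][N+:3]#[C:2]CC(C)C` is an open chain whose two ends are C2 and N6, with N3, C8 and C5 in line between them. C2 is the nitrile carbon, joined to N3 by a triple bond, and it carries an isobutyl group. N3 bears a formal plus charge, and C8, a carbon with one hydrogen, bears a formal minus charge. N6 is an imine nitrogen, joined to C5 by a double bond, and it carries a methyl group. The product `CC(C)C[c:2]1[n:3][cH:8][cH:5][n:6]1C` is a neutral molecule with no formal charges. Its ring is five-membered and consists of three carbon atoms and two nitrogen atoms. The new C2-N6 bond joins the two ends of the chain and closes that ring, placing the isobutyl-bearing carbon C2 directly on the methyl-bearing nitrogen N6. With the double bonds of the product written out in one localised drawing, C2-N3 drops to a double bond, C8-C5 rises to a double bond, and C5-N6 drops to a single bond. Both reaction energies are differences between the reactant and the product, each at its lowest located minimum, product side less reactant side; everything here is at B3LYP-D3(BJ)/def2-SVP in the gas phase, the geometries and harmonic frequencies too; the class is one in which one molecule becomes another; 298.15 K, every species an ideal gas at 1 atm; the entropy term means minus the temperature times the entropy of the product side less that of the reactant side, so lost entropy shows as a plus. In electronic energy the reaction energy is -56.8 kcal/mol, in free energy -53.6 kcal/mol: this step's correction comes to +3.2 kcal/mol. The number of molecules stays the same, so translation and nearly all rotation carry over: the entropy term alone comes to +1.3 kcal/mol; the remaining +1.9 kcal/mol of the correction comes from zero-point energy and thermal enthalpy. Class aside, over 17,607 computed steps in which one molecule becomes another, none larger than 26 non-hydrogen atoms, the median correction is +0.1 kcal/mol, four in five from -1.6 kcal/mol to +3.1 kcal/mol; for any such step of a class not counted here the rule by the count of molecules lets the electronic reaction energy stand as the estimate; margin 3.0 kcal/mol. +4.9 kcal/mol is the median correction of 77 counted steps of this one class; four in five of them lie from +3.8 kcal/mol to +5.8 kcal/mol; the step told here stands under that range. The reaction energy in free energy of a further step of this class is estimated as its electronic reaction energy plus 4.9 kcal/mol, the margin being 1.1 kcal/mol, and at least four in five of the counted corrections lie that near the median; what the margin covers is the correction's spread, not the error of a reaction energy. On this step the rule by the count of molecules adds nothing: -56.8 kcal/mol against -53.6 kcal/mol computed, 3.2 kcal/mol apart, outside the count's margin of 3.0 kcal/mol. The class's rule on this step: -56.8 kcal/mol plus 4.9 kcal/mol gives -51.9 kcal/mol, which lies 1.7 kcal/mol from the computed -53.6 kcal/mol, outside the class's margin of 1.1 kcal/mol; here the class's rule comes nearer. With the geometries unchanged, a better level, ωB97M-V/def2-TZVP, gives this step an electronic reaction energy of -65.3 kcal/mol.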